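The forecaster could see the drawn structures, the list of bonds that change, and the name of the method and the medium. No energy, no length and no bond order of the calculation was available to it. The step is `O[C@@H]1[C@@H:4]2[O:7][CH2:3][C@H:6]12>>[O:7]=[CH2:3].OC1[CH:4]=[CH:6]1`. The reactant `O[C@H]1[C@H:6]2[CH2:3][O:7][C@@H:4]12` holds a three-membered carbon ring that bears the hydroxyl group. This ring shares its C6-C4 edge with a four-membered ring made of C4, O7, C3 and C6. Between the reactant and the product side two bonds of the four-membered ring are given up: C6-C3 breaks and O7-C4 breaks. The drawn products show that C6-C4 rises to a double bond and that C3-O7 rises to a double bond as well. The products are `C=O` and `OC1C=C1`. The four reacting atoms make up a ring of four atoms at the transition state.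

On the barrier, the forecaster reasoned that two sigma bonds must be loosened with little help from orbital symmetry. It thought that opening a four-membered ether ring in this manner is demanding. It also expected the fusion of the two small rings to make the reactant easier to open, so it guessed a barrier reduced for that reason. On the geometry, the forecaster judged the carbon-carbon bond to be the weaker of the two breaking bonds. It expected this bond to be strongly stretched at the transition state, while the carbon-oxygen bond should be stretched only moderately. The forecaster argued that opening the carbon-oxygen bond would place a radical on oxygen and would demand more. The forecaster pictured one bond largely broken and the other only partly, with the shared edge expected to be still short of a double bond. From this it concluded that the transition state would be central.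

The geometry of the calculation comes next. The reactant shows a C6-C3 distance of 1.51 Å in the reactant as the data set optimised it and an O7-C4 distance of 1.42 Å. The saddle point shows C6-C3 at 1.91 Å and O7-C4 at 2.01 Å at the transition state. It carries a single imaginary frequency of 936i cm-1. For what the electrons do, charges are IAO charges and bond orders are Wiberg bond orders in the IAO basis, at B3LYP-D3(BJ)/def2-SVP on the data set's geometries. The two breaking bonds can then be set side by side in the one picture of the saddle point: the bond order of C6-C3 at the transition state, 0.41, is larger than that of O7-C4, 0.22. On the share of its change that each has made: C6-C3 has made 59% of its change in bond order at the transition state, and O7-C4 has made 77% of its change in bond order. As a mean, on average the two breaking bonds stand at 68% of their change in bond order. For the other two bonds of the ring of four atoms, the calculation gives a bond order of 1.23 for C6-C4 and a bond order of 1.19 for C3-O7. The charge on the oxygen atom is given as -0.42 e on O7 in the reactant as the data set optimised it and as -0.60 e on O7 at the transition state. For the carbon atom that stays with the oxygen, the calculation gives -0.03 e on C3 in the reactant as the data set optimised it and 0.11 e on C3 at the transition state.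

The question of height remains. For the energies, what follows is enthalpy at ωB97X-D3/def2-TZVP in the gas phase wherever nothing else is named, with each barrier counted from the reactant as the data set optimised it. The energies at ωB97X-D3/def2-TZVP are those of the data set of Grambow, Pattanaik and Green; the set checked that the motion of the imaginary mode fits the bonds that change and reports no path followed down from the saddle point; bond orders, charges and any energy named at B3LYP-D3(BJ)/def2-SVP are ours, on the data set's geometries. The calculation gives a 75.1 kcal/mol barrier in enthalpy at ωB97X-D3/def2-TZVP in the gas phase (above the reactant as the data set optimised it). Between the two sides it gives a reaction energy of 21.4 kcal/mol in enthalpy at ωB97X-D3/def2-TZVP in the gas phase (between the two sides as the data set optimised them). For the back reaction it gives a reverse barrier of 53.7 kcal/mol in enthalpy at ωB97X-D3/def2-TZVP in the gas phase (above the products as the data set optimised them together, as one complex).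

The verdicts can now be taken guess by guess. On the height of the barrier: the blind forecast of 48.0 kcal/mol for the barrier in enthalpy at ωB97X-D3/def2-TZVP in the gas phase (above the reactant as the data set optimised it) came out 27.1 kcal/mol too low. On the carbon-carbon distance: the blind forecast of 2.15 Å for C6-C3 at the transition state came out 0.24 Å too long. On the carbon-oxygen distance: the forecast of 1.85 Å for O7-C4 came out 0.16 Å too short. On the position of the saddle point between the two sides: the blind forecast that the transition state would be central does not hold: the transition state is late.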